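On seeing `FC[C:8]#[CH:6].C[BH:9]C>>C[B:9](C)[C:8](CF)=[CH2:6]`, the forecaster thought that boron would engage the triple bond through its empty orbital. The step drawn here, read from left to right, is a hydroboration of an alkyne by a free monomeric borane, boron and hydrogen adding to one side over four centres. Partner A is `[CH:6]#[C:8]CF`, which bears C6 and C8, and partner B is `C[BH:9]C`, which bears H9 and B9. The drawing fixes the bookkeeping. C6 is the terminal carbon of the triple bond and carries one hydrogen, whereas C8 is the internal carbon and carries the fluoromethyl group. Boron carries two methyl groups and H9. The new bond C8-B9 forms at the internal carbon, the new bond C6-H9 forms at the terminal carbon, and B9-H9 breaks. The triple bond C8-C6 becomes the double bond of the product, with boron and the fluoromethyl group both on C8 and two hydrogens on C6.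

The forecaster reasoned that the fluoromethyl group on C8 would withdraw electrons inductively. Less pi density should then be available to boron, and that should make the barrier somewhat higher than for a plain alkyl-substituted alkyne. Against this, the forecaster argued that a free borane of this kind would add easily. It thought that the empty boron orbital and an electron-rich alkyne would be well matched. The pre-reaction complex should already have boron loosely bound to the pi system. The forecaster concluded with one definite figure for the barrier above the complex.

The look of the transition state was a second question. The forecaster judged that the transition state would be early, because the reactant bonds would be only mildly perturbed and the product would lie far downhill. The saddle point should therefore resemble the reactant complex more than the vinylborane. It reasoned that B9-H9 would be stretched only moderately at that point. C6-H9 should still be long there, and the forecaster put a figure on each of these two lengths.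

What does the calculation make of this step? The path runs in one stage, and its saddle point has a single imaginary frequency of 205i cm-1. How high is that saddle point? Unless something else is named, an energy here is an electronic energy at ωB97M-V/def2-TZVP on geometries from B3LYP-D3(BJ)/def2-SVP in the gas phase, and a barrier is counted from the complex of the two partners. The calculation gives a barrier of 5.0 kcal/mol in electronic energy above the complex of the two partners at ωB97M-V/def2-TZVP//B3LYP-D3(BJ)/def2-SVP in the gas phase. The blind forecast of 9.0 kcal/mol for the barrier in electronic energy above the complex of the two partners at ωB97M-V/def2-TZVP//B3LYP-D3(BJ)/def2-SVP in the gas phase was 4.0 kcal/mol too high. For the whole step there is a reaction energy in electronic energy between the minima at the two ends of the path at ωB97M-V/def2-TZVP//B3LYP-D3(BJ)/def2-SVP in the gas phase that comes to -49.4 kcal/mol.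

What does it cost to bring the two partners into the shape of the saddle point? Here the electronic distortion energy of partner B at B3LYP-D3(BJ)/def2-SVP in the gas phase, 15.2 kcal/mol, is larger than that of partner A, 3.6 kcal/mol. Opposite these costs stands an electronic interaction energy of -18.6 kcal/mol between the two distorted partners at the transition state at B3LYP-D3(BJ)/def2-SVP in the gas phase.

Now the lengths, bond by bond. The bond that breaks has a B9-H9 distance of 1.21 Å at the reactant end of the path and a B9-H9 distance of 1.24 Å at the transition state. The forecast of 1.38 Å for B9-H9 was 0.14 Å too long. At the terminal carbon the calculation puts a C6-H9 distance of 1.98 Å. The forecast of 1.55 Å for C6-H9 was 0.43 Å too short. The hydrogen arrives on C6 with a C6-H9 distance of 1.09 Å at the product end of the path. At the internal carbon the optimised structure has a C8-B9 distance of 1.88 Å at the transition state, and the path closes on a C8-B9 distance of 1.57 Å at the product end of the path.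

Electrons are the next matter. The bond orders are of Wiberg's kind, in the IAO basis and the charges are IAO charges, at B3LYP-D3(BJ)/def2-SVP. Charge passes from one molecule to the other: partner A has given up 0.23 e of charge at the transition state, and partner B has taken up 0.23 e of charge at the transition state. Boron shows a charge of 0.21 e on B9 at the reactant end of the path and a charge of 0.04 e on B9 at the transition state. The bonding at the saddle point has C8-B9 with a bond order of 0.43, C6-H9 with a bond order of 0.08 and B9-H9 with a bond order of 0.82. The carbon-carbon bond stands as C8-C6 with a bond order of 2.39. Along the path C6-H9 lags behind C8-B9. In the motion across the saddle point, C8-B9 makes up 37% of the stretching of the three forming and breaking bonds in the imaginary mode, C6-H9 makes up 63% of the stretching of the three forming and breaking bonds in the imaginary mode, and B9-H9 makes up 0% of the stretching of the three forming and breaking bonds in the imaginary mode.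

How far have the bonds come? C8-B9 stands at 40% of its change in bond order at the transition state, C6-H9 stands at 8% of its change in bond order, and B9-H9 stands at 15% of its change in bond order. The three forming and breaking bonds have made 21% of their change in bond order on average, with a synchronicity of 0.54 at the transition state. The blind forecast that the transition state would be early holds: this is an early transition state.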